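What happens to the atoms of this small dipolar molecule and this pyridine-bearing alkyne, and what does each side of the step look like?

Start with what sits at the reacting atoms in the step as drawn: `[CH:4]#[N+:6][NH-:9].c1cncc([C:1]#[CH:2])c1>>c1cncc(-[c:1]2[nH:9][n:6][cH:4][cH:2]2)c1`. As drawn, from left to right, this step is a 1,3-dipolar cycloaddition of a nitrile imine to an alkyne.

On the left stand two molecules. The smaller one is a chain of three heavy atoms, C4, N6 and N9. C4 carries one hydrogen and is drawn with a triple bond to N6. N6 bears a formal positive charge. N9 bears a formal negative charge and carries one hydrogen. The other molecule is a terminal alkyne: its end carbon C2 carries one hydrogen, and its inner carbon C1 carries a pyridine ring.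

On the right stands one molecule, drawn with no formal charges: a pyrazole ring of five atoms with the pyridine ring as its substituent. Two bonds are new there. N9-C1 forms between the nitrogen with the hydrogen and the carbon with the pyridine ring. C4-C2 forms between the two carbons that carry hydrogen. No connection between two atoms of the left side is gone. C4-N6 and C2-C1 are drawn as triple bonds on the left, and on the right each is a ring bond of the pyrazole.

Throughout this class two molecules become one; both reaction energies are differences between the separate, relaxed molecules of the two sides, product side less reactant side; a single level serves throughout, B3LYP-D3(BJ)/def2-SVP in the gas phase, for geometries and harmonic frequencies too; 298.15 K, every species an ideal gas at 1 atm. A correction of +19.5 kcal/mol leads from this step's reaction energy of -110.3 kcal/mol in electronic energy to -90.8 kcal/mol in free energy. Two molecules end as one, so free motion has turned into vibration: the entropy term alone comes to +14.2 kcal/mol; the rest of the correction, +5.3 kcal/mol, is zero-point energy and thermal enthalpy. Over 22,021 computed steps of every class in which two molecules become one (up to 28 non-hydrogen atoms), the corrections centre on a median of +18.1 kcal/mol, with four in five between +16.1 kcal/mol and +19.7 kcal/mol; for a similar step of a class not counted here: add 18.1 kcal/mol to its electronic reaction energy; margin 2.0 kcal/mol. That margin comes from the classes counted, most of them cycloadditions, and does not hold for every class: many steps that join two molecules add only about 15 kcal/mol. In this class by itself 384 steps are counted: a median correction of +20.0 kcal/mol, with four in five from +18.5 kcal/mol to +21.5 kcal/mol; this step's own correction lies inside that range. The reaction energy in free energy of a further step of this class is estimated by its electronic reaction energy plus 20.0 kcal/mol, the margin being 1.5 kcal/mol, that range's farthest reach from its median; a margin here is on the correction alone, not on the reaction energy's own accuracy. For this step the coarser estimate is -92.2 kcal/mol, the computed value -90.8 kcal/mol: 1.4 kcal/mol away, inside the coarser rule's margin of 2.0 kcal/mol. The class's rule on this step: -110.3 kcal/mol plus 20.0 kcal/mol gives -90.3 kcal/mol, 0.5 kcal/mol from the computed -90.8 kcal/mol, inside the class's margin of 1.5 kcal/mol; the nearer estimate is the class's.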